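`Clc1cccc(-c2cc[c:7]([N+:6]#[C-:5])cc2)c1`

Notes to self on what one barrier number really stands for. C7 is a carbon of a benzene ring, and the isocyano group sits on it through N6, with C5 as the terminal atom. N6 carries a formal positive charge, C5 a formal negative one, and a triple bond joins them. Para to C7 the ring bears a second benzene ring, which has a chlorine meta to the bond between the rings.

The step as drawn: `Clc1cccc(-c2cc[c:7]([N+:6]#[C-:5])cc2)c1>>Clc1cccc(-c2cc[c:7]([C:5]#[N:6])cc2)c1`.

The step drawn here, read from left to right, is a rearrangement of an isocyanide to a nitrile.

Reading the two sides, C7-C5 forms and C7-N6 breaks, and C5 and N6 stay triply bonded. On the right, N6 is the terminal atom and the formal charges are gone.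

The forecaster pictured C7 bridging between N6 and C5 and expected that arrangement to cost energy. It reasoned that the aryl pi system should ease the bridging a little. The forecaster judged the chlorine and the far ring to be spectators. The forecaster thought the nitrile should lie below the isocyanide, with a normal carbon-carbon single bond and no separated formal charges. It reasoned that conjugation of the nitrogen lone pair with the ring should stabilise the reactant slightly, but that premise is mistaken: N6 as drawn has no lone pair, and the isocyano group's lone pair sits on C5.

How high is the climb, then, and how many numbers can one saddle point carry? Convention for everything below: barriers are counted from the reactant at its lowest located minimum; unless something else is named they are given in electronic energy, in the gas phase, at ωB97M-V/def2-TZVP//B3LYP-D3(BJ)/def2-SVP. The bare starting figure from the calculation is a barrier of 37.2 kcal/mol in electronic energy above the reactant at its lowest located minimum at ωB97M-V/def2-TZVP//B3LYP-D3(BJ)/def2-SVP in the gas phase. As to the height, the blind forecast of 38.0 kcal/mol for the barrier in electronic energy above the reactant at its lowest located minimum at ωB97M-V/def2-TZVP//B3LYP-D3(BJ)/def2-SVP in the gas phase came out 0.8 kcal/mol too high, which counts as a hit.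

Now through the kinds of energy, one at a time. The first correction brings a barrier of 35.5 kcal/mol in electronic energy with zero-point energy above the reactant at its lowest located minimum at ωB97M-V/def2-TZVP//B3LYP-D3(BJ)/def2-SVP in the gas phase.

The enthalpy of activation is the enthalpy of the saddle point minus that of the reactant. For this quantity the calculation has a barrier of 35.4 kcal/mol in enthalpy above the reactant at its lowest located minimum at ωB97M-V/def2-TZVP//B3LYP-D3(BJ)/def2-SVP in the gas phase.

Next in line stands a barrier of 35.8 kcal/mol in free energy (harmonic, 1 atm) above the reactant at its lowest located minimum at ωB97M-V/def2-TZVP//B3LYP-D3(BJ)/def2-SVP in the gas phase. Switching the treatment of the low modes, there is a barrier of 35.7 kcal/mol in free energy (low modes after Grimme, 1 atm) above the reactant at its lowest located minimum at ωB97M-V/def2-TZVP//B3LYP-D3(BJ)/def2-SVP in the gas phase. For the other standard state there is a barrier of 35.8 kcal/mol in free energy (harmonic, 1 M) above the reactant at its lowest located minimum at ωB97M-V/def2-TZVP//B3LYP-D3(BJ)/def2-SVP in the gas phase, and with the low modes switched too, a barrier of 35.7 kcal/mol in free energy (low modes after Grimme, 1 M) above the reactant at its lowest located minimum at ωB97M-V/def2-TZVP//B3LYP-D3(BJ)/def2-SVP in the gas phase.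

Now keep the geometries fixed and change the method instead. The barrier in electronic energy above the reactant at its lowest located minimum in the gas phase, always with the saddle point and the minima on both sides as optimised at B3LYP-D3(BJ)/def2-SVP, comes to 42.0 kcal/mol at B3LYP-D3(BJ)/def2-SVP, 38.9 kcal/mol at B3LYP-D3(BJ)/6-31G(d), 38.1 kcal/mol at M06-2X/def2-TZVP and 37.2 kcal/mol at ωB97M-V/def2-TZVP. Written as shifts against the method of the geometry, two of these read as follows in my notes. Set against B3LYP-D3(BJ)/def2-SVP, B3LYP-D3(BJ)/6-31G(d)//B3LYP-D3(BJ)/def2-SVP lowers the barrier, counted from the reactant at its lowest located minimum, by 3.1 kcal/mol, both in electronic energy in the gas phase. Likewise, set against B3LYP-D3(BJ)/def2-SVP, M06-2X/def2-TZVP//B3LYP-D3(BJ)/def2-SVP lowers the barrier, counted from the reactant at its lowest located minimum, by 4.0 kcal/mol, both in electronic energy in the gas phase.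

Where does the step lead? The calculation arrives at a reaction energy of -19.8 kcal/mol in electronic energy between the minima at the two ends of the path at ωB97M-V/def2-TZVP//B3LYP-D3(BJ)/def2-SVP in the gas phase. Beside it stands a reaction energy of -19.3 kcal/mol in electronic energy between the minima at the two ends of the path at B3LYP-D3(BJ)/def2-SVP in the gas phase. The third figure for the end of the step is a reaction energy of -19.8 kcal/mol in electronic energy between the separate, relaxed molecules of the two sides at ωB97M-V/def2-TZVP//B3LYP-D3(BJ)/def2-SVP in the gas phase. The blind forecast of -22.0 kcal/mol for the reaction energy in electronic energy between the separate, relaxed molecules of the two sides at ωB97M-V/def2-TZVP//B3LYP-D3(BJ)/def2-SVP in the gas phase came out 2.2 kcal/mol too low.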